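Take a look at the step as it stands on the board: `CC(C)(C)[C@:7]1([N+:2](=[O:9])[O-:8])CCC[CH2:4]1>>CC(C)(C)[C:7]1=[CH:4]CCC1.[N:2](=[O:9])[OH:8]`. As drawn, from left to right, this step is a five-centre loss of nitrous acid from a nitroalkane. What sits on the reacting atoms? C7 is a carbon of a cyclopentane ring and bears a tert-butyl group and a nitro group, the latter bound through N2; it carries no hydrogen. Next to it in the ring stands C4, a methylene carbon, with H4 as one of its two hydrogens. And the nitro group? N2 bears a formal positive charge, and its two oxygens are O8, with a formal negative charge, and O9, drawn double to N2. Which bonds change? H4 passes from C4 to O8: H4-C4 breaks and H4-O8 forms. C7-N2 breaks, and the nitro group leaves the ring. C4-C7 rises to a double bond. What do you have on the right? One product is a cyclopentene with the tert-butyl group on C7 and one hydrogen on C4. The other is nitrous acid, in which O8 carries the former H4 and neither N2 nor O8 bears a formal charge. The zero of every barrier is the reactant at its lowest located minimum; every barrier here is an electronic energy at B3LYP-D3(BJ)/def2-SVP; nothing was optimised in a solvent model: the gas-phase geometries are kept, and the energy in such a model is computed on them as they are. This step's barrier stands at 35.8 kcal/mol in a conductor-like polarizable continuum model of acetonitrile and at 36.0 kcal/mol in the SMD (solvation model based on density) continuum model of acetonitrile: the change of model shifts the barrier by +0.2 kcal/mol. In the class as counted, 74 steps, this change of model moves the barrier by +0.4 kcal/mol in the median; +0.1 kcal/mol to +0.7 kcal/mol covers eight of ten steps; this step is one of the counted; it lies within that span. Turning to a further step of this class, the barrier in the conductor-like model of acetonitrile plus 0.4 kcal/mol serves as the estimate of the one in the SMD model of acetonitrile; the margin on that is 0.3 kcal/mol, the farthest that the span runs from its median; the margin takes up the spread of the shift: how near a continuum model comes to a real solvent is another matter; the margin of this class is larger than half of its median shift (0.3 kcal/mol against 0.4 kcal/mol): in eight of ten counted steps the barrier shifts the same way, by +0.1 kcal/mol at one end and +0.7 kcal/mol at the other. Worked through for this step, 35.8 kcal/mol plus 0.4 kcal/mol equals 36.2 kcal/mol, beside 36.0 kcal/mol computed in the SMD model of acetonitrile; the two lie 0.2 kcal/mol apart, inside the margin; the barrier in the conductor-like model of acetonitrile, left as it is, lies just as far from the value computed in the SMD model of acetonitrile, 0.2 kcal/mol.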